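Take a look at the step as drawn, class: `[CH:2]1N(C(CCC(C)C)=O)C2(CCC(CC2)=CCCC(C)C)SC1.N#C[CH:1]=[CH2:9]>>[C@@H:2]1([CH2:9][CH:1]C#N)N(C(=O)CCC(C)C)C2(CCC(=CCCC(C)C)CC2)SC1`. In kind, the step is an addition of a carbon radical to an alkene that carries an acceptor group. What sits on the reacting atoms? The substrate holds a five-membered ring with one sulfur and one nitrogen in it. C2 is a member of that ring: it carries one hydrogen and the unpaired electron, and its neighbours are a ring methylene and the nitrogen. That nitrogen bears an acyl group. On the other side, the acrylonitrile has C9 as its terminal methylene, and C1, its neighbour across the double bond, carries the cyano group.

What has to change? One bond forms, C2-C9, and none breaks. C9-C1 drops to a single bond, and in the product the unpaired electron sits on C1, right beside the cyano group.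

You now have two questions for the transition state. How far apart are C2 and C9 there? And what has become of C9-C1? The computed structure shows a C2-C9 length of 2.27 Å in the transition state, alongside C9-C1 measuring 1.36 Å at the saddle. What do you set these beside? The double bond drawn on the left of the arrow appears with a C9-C1 distance of 1.33 Å at the start of the path. The two bonds drawn single on the right of the arrow appear with C9-C1 measuring 1.49 Å at the product end of the path and C2-C9 measuring 1.55 Å at the end of the path.

How high is the climb to this transition state? For the energies, barriers count from the complex of both partners, in gas-phase free energy (low modes after Grimme, at 298 K and 1 atm). The source of coordinates and energies is the neural network potential OrbMol v2. The step has a barrier of 6.3 kcal/mol. And where does the step finish? Its balance is a -16.9 kcal/mol reaction energy, between the path's two minima. The barrier starts from one conformer and arrangement of the partners, and a lower one is not ruled out. The potential imitates ωB97M-V/def2-TZVPD.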